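How high is the barrier of this step? Turn to the drawing before you reach for any energy.

`[RhH:1]<-1(<-[P](C(C)C)(C(C)C)C(C)C)(<-[CH:5](=[CH2:4]1)c1csc(CN[C@H]2[C@@H]([C@@H]3C[C@H](C2)C3(C)C)C)c1)(<-[C-:3]#[O+])<-[C-]#[O+]>>[Rh:1](<-[C-:3]#[O+])(<-[C-]#[O+])([C@H:5](c1csc(c1)CN[C@H]1[C@@H]([C@H]2C([C@H](C2)C1)(C)C)C)[CH3:4])<-[P](C(C)C)(C(C)C)C(C)C`

An arrow in the drawing shows a ligand atom that lends electrons to the metal, and neighbouring carbons with arrows are held side-on as one unit. Behind both geometries and energies stands a neural network potential named OrbMol v2. What sits on the metal? The ligands of Rh1 at the start include triisopropylphosphine and two carbon monoxide ligands. Rh1 also holds the hydrogen H1 and the alkene C5-C4. C4 is the end carbon, with two hydrogens, and C5 carries a thiophene ring. From that ring a side chain runs through a methylene group and an amine nitrogen to a bridged carbon cage with three methyl groups.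

The step is a hydride shift from rhodium to the end carbon of a bound alkene. Which atoms move? As drawn, C4-H1 forms, and Rh1-H1 and Rh1-C4 break. In the final drawing Rh1 is bonded to C5, C4 has become a methyl group with the former H1 as its third hydrogen, and the phosphine and both carbonyl groups stay on the metal.

What does the drawing leave open? First, how does the alkene lie? At the start the alkene lies across the line from Rh1 to H1, so its turn is part of the climb. Second, were other arrangements around the metal tried? Forms with the ligands rearranged were not computed.

Now follow the moving hydrogen along the path. At the start Rh1-H1 is 1.56 Å, at the transition state 1.63 Å, and at the saddle point C4-H1 is 1.57 Å, at the end 1.09 Å. Then look at the metal and its carbons. At the saddle point Rh1-C4 stands at 2.29 Å, and at the transition state Rh1-C5 comes to 2.24 Å. C5-C4 stands at 1.42 Å at the saddle point, against 1.40 Å at the start and 1.54 Å at the end. Rh1-C3 stands at 1.97 Å in the transition structure, against 1.93 Å at the start and 1.88 Å at the end. Two angles complete the picture of the saddle point. The angle C5-Rh1-H1 is 78° at the transition state, and the angle Rh1-H1-C4 is 91° at the transition state.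

Turn now to the energies. OrbMol v2 approximates ωB97M-V/def2-TZVPD, and a small network trained at this level on similar steps corrected its electronic energies. What zero do you count from? Energies are gas-phase electronic energy, counted from the first minimum. The step passes through a saddle point 10.9 kcal/mol above the start. One initial conformer stands behind the barrier. Counted from the start, the final form is 4.4 kcal/mol lower, which leaves 15.3 kcal/mol for the reverse step. The electronic energies include no zero-point energy, and a hydrogen moves in this step.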